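`COC(=O)[C:6]1=[C:8](Cl)[O:3][C:10](=[O:4])[C:5]1=[O:2]`

O3-C10 and C10-C5 are the two bonds to account for in `COC(=O)[C:6]1=[C:8](Cl)[O:3][C:10](=[O:4])[C:5]1=[O:2]>>COC(=O)[C:6]([C:8](Cl)=[O:3])=[C:5]=[O:2].[C-:10]#[O+:4]`.

As drawn, from left to right, this step is a loss of carbon monoxide from a furan-2,3-dione to an alpha-oxoketene.

Both of those bonds break, and no bond forms between atoms that were unbonded in the reactant. The reactant is a five-membered ring holding one oxygen. Its atoms run C6, C8, O3, C10, C5, with a double bond between C6 and C8. C10 carries O4 and C5 carries O2, both as carbonyl oxygens, and C10 and C5 are neighbours in the ring. C6 bears the methyl ester group, and C8 bears the chlorine. In the open-chain product, C6 holds C5 as the ketene carbon, with O2 on C5, and C8 is an acid chloride carbon with O3 and the chlorine. C5-C6 rises to a double bond, C6-C8 drops to a single bond, and O3-C8 rises to a double bond. C10 leaves with O4 as carbon monoxide, drawn with a triple bond, a formal minus on C10 and a formal plus on O4.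

One level serves throughout, B3LYP-D3(BJ)/def2-SVP, and the energies are electronic; nothing was optimised in a solvent model: the gas-phase geometries are kept, and the energy in such a model is computed on them as they are; as its zero a barrier has the reactant at its lowest located minimum.

In a conductor-like polarizable continuum model of acetonitrile this step's barrier is 22.8 kcal/mol; in the SMD (solvation model based on density) continuum model of acetonitrile it is 23.4 kcal/mol: the change of model shifts the barrier by +0.6 kcal/mol.

With 368 steps of this class counted, the same change of model shifts the barrier by +1.2 kcal/mol in the median, and by +0.9 kcal/mol to +1.5 kcal/mol in eight of ten; this step belongs to those counted and lies below that span.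

With a further step of the class in view, the barrier in the SMD model of acetonitrile is estimated as the one in the conductor-like model of acetonitrile plus 1.2 kcal/mol; the margin on that is 0.3 kcal/mol, the span's greatest distance from the median; the margin tells how well the one model's barrier can stand in for the other's, nothing on either model's accuracy.

On the present step 22.8 kcal/mol plus 1.2 kcal/mol comes out at 24.0 kcal/mol; computed in the SMD model of acetonitrile, the barrier is 23.4 kcal/mol, a distance of 0.6 kcal/mol, outside the margin; the barrier in the conductor-like model of acetonitrile, left as it is, lies just as far from the value computed in the SMD model of acetonitrile, 0.6 kcal/mol.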